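A: The forecaster could see the structures, the bonds that change, the level, the medium and what was asked. No number of the calculation reached it. The step in front of it is `C[S:9][O:8][C@H:7](c1ncco1)[C:6]#[CH:4]>>C[S@:9]([CH:4]=[C:6]=[CH:7]c1ncco1)=[O:8]`.

B: What kind of step is that?

A: As drawn, from left to right, this step is a [2,3]-sigmatropic rearrangement of a propargylic sulfenate to an allenyl sulfoxide.

B: Read the atoms for me, then.

A: S9 carries a methyl group and is bonded to O8. O8 is bonded to C7, and C7 also bears the oxazolyl ring and C6. C6 and C4 are the two alkyne carbons, with C4 at the terminal position. As drawn, C4-S9 forms and C7-O8 breaks. C6-C7 rises to a double bond, O8-S9 rises to a double bond, and C4-C6 drops from a triple to a double bond. S9, O8, C7, C6 and C4 are the reacting atoms, and at the transition state they form a ring of five atoms.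

B: What did the forecaster make of the two ends of the step?

A: It reasoned that the sulfenate would be weak and easily cleaved, and that the sulfoxide bond would be very stable. With so downhill a reaction, the forecaster concluded that the transition state should be early.

B: What should an early transition state do to the two bonds on the drawn list?

A: The forecaster expected C7-O8 to be stretched only a limited way, with the oxazolyl ring helping at C7. It expected C4-S9 to be still long, since soft, polarizable sulfur could begin bonding at a distance.

B: And the height of the barrier?

A: The forecaster reasoned that a shift of this kind should be easy. It thought that the cyclic array should ask only a slight bend of the alkyne. It reasoned that the heteroaryl ring on C7 should lower the barrier somewhat. It assumed that organising the cyclic array should still carry a cost in free energy.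

B: Now the calculation. What kind of point has it located?

A: The optimised structure has a single imaginary frequency of 229i cm-1, and the path runs in one stage.

B: How high does that point stand?

A: Unless something else is named, an energy here is a free energy (low modes after Grimme, 1 atm) at ωB97M-V/def2-TZVP on geometries from B3LYP-D3(BJ)/def2-SVP in the gas phase and a barrier is counted from the minimum at the reactant end of the path. The climb comes out as a 19.7 kcal/mol barrier at ωB97M-V/def2-TZVP//B3LYP-D3(BJ)/def2-SVP in the gas phase, in free energy (low modes after Grimme, 1 atm), above the minimum at the reactant end of the path. The blind forecast of 20.0 kcal/mol for the barrier in free energy (low modes after Grimme, 1 atm) above the minimum at the reactant end of the path at ωB97M-V/def2-TZVP//B3LYP-D3(BJ)/def2-SVP in the gas phase lies 0.3 kcal/mol over the calculated value and counts as a hit.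

B: And the step as a whole?

A: Across the step the calculation gives a -9.1 kcal/mol reaction energy at ωB97M-V/def2-TZVP//B3LYP-D3(BJ)/def2-SVP in the gas phase, in free energy (low modes after Grimme, 1 atm), between the minima at the two ends of the path.

B: Take the breaking bond next. What are its distances?

A: The computed structures have a C7-O8 distance of 1.43 Å at the reactant end of the path and a C7-O8 distance of 1.94 Å at the transition state. The forecast of 1.92 Å for C7-O8 is 0.02 Å shorter than the calculated value and counts as a hit.

B: The forming bond?

A: Its computed values are a C4-S9 distance of 1.85 Å at the product end of the path and a C4-S9 distance of 2.61 Å at the transition state. The forecast of 2.50 Å for C4-S9 is 0.11 Å shorter than the calculated value and counts as a hit.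

B: Distances alone give me no scale. How far has each bond come?

A: The bond orders are of Wiberg's kind, in the IAO basis and the charges are IAO charges, at B3LYP-D3(BJ)/def2-SVP. The saddle point has C4-S9 with a bond order of 0.23 at the transition state and C7-O8 with a bond order of 0.44. Beside them stand C6-C7 with a bond order of 1.30, O8-S9 with a bond order of 1.14 and C4-C6 with a bond order of 2.55.

B: Where does the charge go on the way up?

A: Sulfur goes from S9 with a charge of 0.33 e at the reactant end of the path to S9 with a charge of 0.61 e at the transition state. Its oxygen neighbour goes from O8 with a charge of -0.49 e at the reactant end of the path to O8 with a charge of -0.64 e at the transition state.

B: Put the two drawn bonds on a common scale.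

A: C4-S9 has covered 28% of the way to its product bond order, and C7-O8 has covered 53% of the way to its product bond order. C7-O8 is further along than C4-S9 at the transition state. On average the two forming and breaking bonds stand at 41% of their change in bond order at the transition state, with a synchronicity of 0.69 at the transition state.

B: And the motion across the saddle point?

A: C4-S9 makes up 44% of the stretching of the two forming and breaking bonds in the imaginary mode, and C7-O8 makes up 56% of the stretching of the two forming and breaking bonds in the imaginary mode.

B: What sort of transition state is it, then?

A: The blind forecast that the transition state would be early does not hold: the transition state is central.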